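`F[C@@H:5]1[CH2:2][C:1](c2ccccc2)=[N:6]1`

Look first at what hangs on the ring. All four starting materials are four-membered rings built from C1, C2, C5 and N6, with a phenyl group on C1, a methylene at C2 and a double bond between C1 and N6. The one thing that changes is the group on C5, the ring carbon that sits between C2 and N6 and carries one hydrogen. As drawn, the members are the fluoro member `F[C@@H]1CC(c2ccccc2)=N1`, the bromo member `Br[C@@H]1CC(c2ccccc2)=N1`, the formyl member `O=C[C@H]1CC(c2ccccc2)=N1` and the chloro member `Cl[C@H]1CC(c2ccccc2)=N1`. Three of them put a halogen straight on the ring carbon, and the formyl member puts a carbon there, one that has a double bond to oxygen. So the varied group sits on one of the two carbons of the ring bond that has to go, and it sits right beside the nitrogen.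

The change is one and the same in all four, written here for the fluoro member: `F[C@@H:5]1[CH2:2][C:1](c2ccccc2)=[N:6]1>>F/[CH:5]=[N:6]/[C:1](c1ccccc1)=[CH2:2]`. C2-C5 breaks and the ring opens to a chain. C2-C1 rises to a double bond, N6-C5 rises to a double bond, and C1-N6 drops to a single bond. What comes out is an open chain with a methylene end and the varied group on a carbon double-bonded to the nitrogen. As drawn, the varied group and C1 stand on opposite sides of that double bond in all four products.

What should the group on C5 do to the barrier? The forecaster reasoned that the barrier would depend on how well that group could feed electron density into C2-C5 as the bond stretches. The forecaster thought that fluorine would do this best with its compact lone pairs and that the fluoro member would have the lowest barrier. Chlorine and bromine should donate less well and should sit higher. The forecaster expected bromine slightly above chlorine because its more diffuse lone pairs would overlap more poorly. The forecaster judged that the formyl group would be a pi acceptor and would gain little stabilisation, and it expected the highest barrier of the four there.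

Now for the calculation. Energies are given in electronic energy at ωB97M-V/def2-TZVP//B3LYP-D3(BJ)/def2-SVP in the gas phase, unless something else is named, and a barrier is counted from the reactant at its lowest located minimum. On the ranking of the four barriers, the blind forecast that the barriers would rise in the order the fluoro member, the chloro member, the bromo member and the formyl member holds as far as the calculation tells them apart: in rising order of the barrier in electronic energy above the reactant at its lowest located minimum at ωB97M-V/def2-TZVP//B3LYP-D3(BJ)/def2-SVP in the gas phase: the fluoro member, 30.6 kcal/mol; the chloro member, 33.4 kcal/mol, and the bromo member, 34.4 kcal/mol, about the same; the formyl member, 35.9 kcal/mol. The calculation spans a range of 5.3 kcal/mol between the lowest and the highest value of the barrier in electronic energy above the reactant at its lowest located minimum at ωB97M-V/def2-TZVP//B3LYP-D3(BJ)/def2-SVP in the gas phase in the series.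

How does ring against open chain come out for each member? For the fluoro ring, the computed result is a reaction energy for the fluoro member of -2.3 kcal/mol in electronic energy between the separate, relaxed molecules of the two sides at ωB97M-V/def2-TZVP//B3LYP-D3(BJ)/def2-SVP in the gas phase. Opening to `C=C(/N=C/Br)c1ccccc1` brings a reaction energy for the bromo member of 1.5 kcal/mol in electronic energy between the separate, relaxed molecules of the two sides at ωB97M-V/def2-TZVP//B3LYP-D3(BJ)/def2-SVP in the gas phase. The chain `C=C(/N=C/C=O)c1ccccc1` comes with a reaction energy for the formyl member of 0.8 kcal/mol in electronic energy between the separate, relaxed molecules of the two sides at ωB97M-V/def2-TZVP//B3LYP-D3(BJ)/def2-SVP in the gas phase. The fourth chain, `C=C(/N=C/Cl)c1ccccc1`, stands at a reaction energy for the chloro member of 0.4 kcal/mol in electronic energy between the separate, relaxed molecules of the two sides at ωB97M-V/def2-TZVP//B3LYP-D3(BJ)/def2-SVP in the gas phase.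

Then the transition states. For the charges that come next, bond orders are Wiberg bond orders in the IAO basis and charges are IAO charges, at B3LYP-D3(BJ)/def2-SVP. The transition state is central in all four members. Start with C5, the carbon that carries the varied group. In rising order of the charge on C5 at the transition state: the bromo member, -0.03 e, and the formyl member, -0.02 e, about the same; the chloro member, 0.02 e; the fluoro member, 0.31 e. Does the charge on C5 at the transition state go along with the barrier? Among the four members, in every pair that differs in both, the lower barrier in electronic energy above the reactant at its lowest located minimum at ωB97M-V/def2-TZVP//B3LYP-D3(BJ)/def2-SVP in the gas phase goes with the more positive charge on C5 at the transition state; in one further pair the barrier differs though that charge does not. Now C2, the carbon at the other end of the ring bond that breaks. On this atom the calculation finds a charge of -0.37 e on C2 at the transition state of the fluoro member and a charge of -0.34 e on C2 at the transition state of the bromo member. The remaining pair carries a charge of -0.31 e on C2 at the transition state of the formyl member and a charge of -0.35 e on C2 at the transition state of the chloro member. Does the charge on C2 at the transition state go along with the barrier? Among the four members, in every pair that differs in both, the lower barrier in electronic energy above the reactant at its lowest located minimum at ωB97M-V/def2-TZVP//B3LYP-D3(BJ)/def2-SVP in the gas phase goes with the more negative charge on C2 at the transition state; in one further pair the barrier differs though that charge does not.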